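`C[N:2]=[CH2:3].C[C:9](=[CH:7]O)[CH3:8]`

What would somebody think who sees only the two drawn molecules? The forecaster pictured a single cyclic shift of electrons over six atoms. In it the hydrogen H8 would pass from C8 to N2, and C7 would bond to C3. The forecaster reasoned that the hydroxyl group on C7 should push up the filled pi orbital of its molecule, which should help donation into the carbon-nitrogen double bond. It thought that the nitrogen should accept the hydrogen readily, and it thought that the methyl group on C9 should steady positive charge building there. The forecaster argued that these features should bring the barrier below that of an ene reaction among plain hydrocarbons. Against this it reasoned that an imine without further activation should be a reluctant reaction partner, and that arranging two separate molecules into a ring should carry a cost. For the geometry, the forecaster expected H8 to lie roughly midway between carbon and nitrogen, still partly bound to C8. It expected the carbon-carbon contact to stand at a typical pericyclic distance. The forecaster concluded that the transition state would be central.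

Which molecule is which has to be settled before anything is checked: partner A is `C[C:9]([CH3:8])=[CH:7]O`, which bears H8, C7, C8 and C9, and partner B is `[CH2:3]=[N:2]C`, which bears N2 and C3. As drawn, C3-C7 forms, N2-H8 forms and C8-H8 breaks, and the reacting atoms form a ring of six atoms at the transition state.

How long is the new carbon-carbon contact at the saddle point? The optimised structure has C3-C7 measuring 2.16 Å at the transition state, against C3-C7 measuring 1.55 Å at the product end of the path. The blind forecast of 2.15 Å for C3-C7 at the transition state came out 0.01 Å too short, which counts as a hit. Where does the hydrogen sit? On the nitrogen side the geometry shows N2-H8 measuring 1.31 Å, and on the carbon side C8-H8 measuring 1.38 Å. For the nitrogen side, the forecast of 1.35 Å for N2-H8 came out 0.04 Å too long, which counts as a hit.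

What moves along the reaction coordinate itself? The saddle point carries a single imaginary frequency of 1501i cm-1; in that mode N2-H8 makes up 50% of the stretching of the three forming and breaking bonds in the imaginary mode, and C3-C7 makes up 1% of the stretching of the three forming and breaking bonds in the imaginary mode.

Lengths alone do not say how far a bond has changed, and a measure must be fixed: the charges are IAO charges and the bond orders are of Wiberg's kind, in the IAO basis, at B3LYP-D3(BJ)/def2-SVP. By that measure C3-C7 has made 40% of its change in bond order at the transition state, while N2-H8 has made 49% of its change in bond order and C8-H8 has made 52% of its change in bond order. Averaged, the three forming and breaking bonds have made 47% of their change in bond order on average. On the place of the saddle point along the path, the blind forecast that the transition state would be central holds: the saddle point is central.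

Does charge pass between the molecules? In the calculation partner A has given up 0.13 e of charge at the transition state.

What remains is the height, and a height needs a convention: the level is ωB97M-V/def2-TZVP//B3LYP-D3(BJ)/def2-SVP in the gas phase and the energies are given in electronic energy, unless something else is named; a barrier is counted from the complex of the two partners. What does bending each molecule into its shape at the saddle point cost? Here the electronic distortion energy of partner B at B3LYP-D3(BJ)/def2-SVP in the gas phase, 9.0 kcal/mol, is smaller than that of partner A, 35.3 kcal/mol. Set against these costs is an electronic interaction energy of -20.0 kcal/mol between the two distorted partners at the transition state at B3LYP-D3(BJ)/def2-SVP in the gas phase. The end of the path lies at a -13.5 kcal/mol reaction energy in electronic energy between the minima at the two ends of the path at ωB97M-V/def2-TZVP//B3LYP-D3(BJ)/def2-SVP in the gas phase. The climb itself comes out as a barrier of 35.3 kcal/mol in electronic energy above the complex of the two partners at ωB97M-V/def2-TZVP//B3LYP-D3(BJ)/def2-SVP in the gas phase. The blind forecast of 26.0 kcal/mol for the barrier in electronic energy above the complex of the two partners at ωB97M-V/def2-TZVP//B3LYP-D3(BJ)/def2-SVP in the gas phase came out 9.3 kcal/mol too low.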